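A: On seeing the structures, the forecaster thought of a shift of the carboxamide group from one carbon of the cumulated system to its neighbour. The reactant is `N=[C:3]=[C:1]([C:4](N)=O)[NH2:8]` and the product is `[H]/N=[C:3](\[C:4](N)=O)[C-:1]=[NH2+:8]`.

B: Let me read the drawing. C4 is the carbon of the carboxamide group. C1 bears that group and the amino nitrogen N8. C3 is the next carbon, which carries the imine nitrogen. What changes?

A: C4-C1 breaks and C4-C3 forms. The three carbons make up a ring of three atoms at the saddle point. The forecaster pictured C4 as a bridge that would be partly bound to both carbons.

B: And what did it make of the product?

A: The forecaster reasoned that the product would be carbene-like at C1, with the lone pair of N8 expected to lend support. It reasoned that the reactant should be the better bonded of the two species. The forecaster concluded that the saddle point should therefore lie toward the product side.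

B: Which lengths would go with that position?

A: The forecaster expected the two partial bonds to be close to each other in length. It thought that the forming bond would be the slightly shorter one.

B: And the height of the climb?

A: The forecaster argued that the carbonyl group on the migrating carbon could take up electron density during the shift, which should ease the passage. It held that the cost of making the carbene-like centre would weigh more heavily, and it expected the barrier to follow from that cost.

B: Good. Now the geometry from the calculation, starting with the bonds at rest.

A: The calculation gives a C4-C1 distance of 1.50 Å at the reactant end of the path. For the new bond it gives a C4-C3 distance of 1.53 Å at the product end of the path. As for the course of the migration, the path has a single stage.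

B: And at the saddle point?

A: There the calculation finds that C4-C3 at the transition state, 1.88 Å, is shorter than C4-C1, 2.02 Å.

B: How far have the bonds changed in bond order? Say what kind of bond order you mean.

A: For what comes next, the bond orders are of Wiberg's kind, in the IAO basis and the charges are IAO charges. The calculation gives a C4-C3 bond order of 0.42 at the transition state and a C4-C1 bond order of 0.35. By its count, C4-C3 stands at 45% of its change in bond order, and C4-C1 stands at 65% of its change in bond order.

B: And the average of the two?

A: By the same count, the two forming and breaking bonds have made 55% of their change in bond order on average. The calculation also gives a synchronicity of 0.82 at the transition state.

B: What of the two bonds that stay in place?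

A: The calculation gives a C1-N8 bond order of 1.28 at the transition state and a C1-C3 bond order of 1.47.

B: Does C4 carry a different charge while it bridges?

A: The calculation puts 0.42 e on C4 at the reactant end of the path and 0.41 e on C4 at the transition state.

B: Then the energies. State the convention.

A: For the energies, the level is B3LYP-D3(BJ)/def2-SVP in the gas phase and the energies are given in electronic energy, unless something else is named; a barrier is counted from the minimum at the reactant end of the path. The calculation gives a barrier of 52.2 kcal/mol in electronic energy above the minimum at the reactant end of the path at B3LYP-D3(BJ)/def2-SVP in the gas phase. For the step as a whole it gives a reaction energy of 18.1 kcal/mol in electronic energy between the minima at the two ends of the path at B3LYP-D3(BJ)/def2-SVP in the gas phase.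

B: Now the verdicts, one by one. The new bond?

A: On C4-C3: the blind forecast of 1.85 Å for C4-C3 at the transition state came out 0.03 Å too short, which counts as a hit.

B: The old bond?

A: On C4-C1: the forecast of 1.90 Å for C4-C1 came out 0.12 Å too short, which counts as a hit.

B: The place of the saddle point on the path?

A: On that point, the blind forecast that the transition state would be late does not hold: this is a central transition state.

B: And the barrier?

A: On the height, the blind forecast of 36.0 kcal/mol for the barrier in electronic energy above the minimum at the reactant end of the path at B3LYP-D3(BJ)/def2-SVP in the gas phase came out 16.2 kcal/mol too low.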